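`CCO[C:2]1=[CH:1][C@@H:5]2O[C@H:3]1[CH:6]=[CH:4]2`

Read off the drawing: an ethoxy group on C2, a hydrogen on C1, and the ring oxygen bridging C3 and C5. The whole step as drawn: `CCO[C:2]1=[CH:1][C@@H:5]2O[C@H:3]1[CH:6]=[CH:4]2>>CCO[C:2]#[CH:1].o1[cH:5][cH:4][cH:6][cH:3]1`. As drawn, from left to right, this step is a retro-Diels-Alder loss of an alkyne from a 7-oxanorbornadiene to a furan.

On the left stands one molecule, a bicycle with C3 and C5 as its bridgeheads. Three bridges link them: the oxygen, the carbon pair C2 and C1, and the carbon pair C6 and C4. Each carbon bridge carries a double bond as drawn. On the right stand two molecules, the alkyne `C#COCC` and the furan `c1ccoc1`. The furan is a five-membered ring of four carbons and one oxygen. Its oxygen is the bridging oxygen of the reactant.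

No new connection between two atoms appears on the product side. C5-C1 breaks and C3-C2 breaks, both single bonds as drawn, each joining a bridgehead to an alkene carbon. The ethoxy group marks one end of that alkene, so C3-C2 is lost at the substituted end and C5-C1 at the end with the hydrogen. C2-C1 rises to a triple bond. C5-C4 and C6-C3 each rise to a double bond, and C4-C6 drops to a single bond. C3 and C5 carry stereo marks on the left; on the right those marks are gone.

For both reaction energies the reactant side's energy is taken off the product side's: a difference between the separate, relaxed molecules of the two sides; the geometries, the harmonic frequencies and the energies all come from one level, B3LYP-D3(BJ)/def2-SVP in the gas phase; the class is one in which one molecule becomes two; free energies are for ideal gases at 298.15 K, each species at 1 atm. For this step the calculation gives a reaction energy of 20.2 kcal/mol in electronic energy and of 3.6 kcal/mol in free energy: its correction is -16.6 kcal/mol. One molecule ends as two, so vibration has turned into free motion: the entropy term alone comes to -14.2 kcal/mol; the remaining -2.4 kcal/mol of the correction comes from zero-point energy and thermal enthalpy. Whatever the class, over 8,144 computed steps in which one molecule becomes two, the largest with 24 non-hydrogen atoms, the correction has a median of -15.1 kcal/mol, and four in five lie between -17.1 kcal/mol and -13.3 kcal/mol; for a similar step of a class not counted here: take 15.1 kcal/mol off its electronic reaction energy; margin 2.0 kcal/mol. That margin comes from the steps counted, most of which lose a small molecule, and does not hold for every class: many steps that split a molecule take off about 18 kcal/mol. In this class by itself 242 steps are counted: a median correction of -15.6 kcal/mol, with four in five from -17.3 kcal/mol to -14.8 kcal/mol; the step told here stands inside that range. To estimate the reaction energy in free energy of a further step of this class, take 15.6 kcal/mol off its electronic reaction energy and allow 1.7 kcal/mol, that range's farthest reach from its median; it is the correction's spread that the margin measures: how accurate the reaction energy is at this level is another matter. Worked on this step, the rule by the count of molecules gives 5.1 kcal/mol; computed: 3.6 kcal/mol; 1.5 kcal/mol apart, inside the count's margin of 2.0 kcal/mol. With the class known, 20.2 kcal/mol less 15.6 kcal/mol comes to 4.6 kcal/mol, which leaves 1.0 kcal/mol to the computed 3.6 kcal/mol, inside the class's margin of 1.7 kcal/mol; the nearer estimate is the class's.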